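`CC(C)/[CH:1]=[S+:8]/[O-:3].CCOC[C:6]#[CH:5]`

Start with the ring of five atoms in which the bonds change: C1, S8 and O3 come from one molecule, C5 and C6 from the other. Here is the reaction as drawn, so keep its labels in view: `CC(C)/[CH:1]=[S+:8]/[O-:3].CCOC[C:6]#[CH:5]>>CCOC[C:6]1=[CH:5][C@H:1](C(C)C)[S:8][O:3]1`. As drawn, from left to right, this step is a 1,3-dipolar cycloaddition of a sulfine (a thiocarbonyl oxide) to an alkyne. This sulfine has two forms, and this step starts from the one with the larger group on carbon across from the oxygen; its barrier and reaction energy count from that form alone.

Read the left side with me. C1 carries the isopropyl group and one hydrogen, and it is doubly bonded to S8. S8 bears a formal positive charge, and O3, bonded to S8, bears a formal negative one. In the alkyne, C5 is the end carbon with its hydrogen, C6 carries the ethoxymethyl group, and a triple bond joins the two.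

Now the right side. C1 is bonded to C5, O3 is bonded to C6, and the five atoms are closed into a ring, with the formal charges gone. A double bond joins C5 and C6, and C1-S8 drops to a single bond. The isopropyl group stays on C1, and the ethoxymethyl group stays on C6. So two bonds form, C1-C5 and O3-C6, and those are the two you will follow. What is open gets its question on the way.

Fix the terms for the walk along the path. Energies are given in electronic energy at B3LYP-D3(BJ)/def2-SVP in the gas phase and a barrier is counted from the complex of the two partners, unless something else is named. By bond order is meant the Wiberg bond order in the IAO basis, by charge the IAO charge.

Where does the transition state lie? The transition state lies at 36% of the stretch of the path in which the bonds change. Look there at C1-C5 and at O3-C6: the point at 36% of the stretch of the path in which the bonds change has an electronic energy at B3LYP-D3(BJ)/def2-SVP in the gas phase of 14.7 kcal/mol above the complex of the two partners, with 2.13 Å for C1-C5 (bond order 0.38), 2.27 Å for O3-C6 (0.25).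

How high is the barrier? The calculation gives a 14.7 kcal/mol barrier above the complex of the two partners, in electronic energy at B3LYP-D3(BJ)/def2-SVP in the gas phase. Beside it stands a 22.7 kcal/mol barrier above the complex of the two partners, in electronic energy at ωB97M-V/def2-TZVP//B3LYP-D3(BJ)/def2-SVP in the gas phase.

How far have the two forming bonds come at the transition state? The two forming bonds have made 30% of their change in bond order at the transition state, on average: by that measure (under 40% early, over 60% late) it is early; where it lies on the way, in per cent of the stretch, is another measure. The path runs in one stage.

Do C1-C5 and O3-C6 change together or one after the other? Along the path O3-C6 lags behind C1-C5. You can place each bond on the path: C1-C5 is half changed at 44% of the stretch of the path in which the bonds change, and O3-C6 is half changed at 59% of that stretch.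

Look again at C1-C5 and O3-C6: the point at 100% of the stretch of the path in which the bonds change has an electronic energy at B3LYP-D3(BJ)/def2-SVP in the gas phase of 40.5 kcal/mol below the complex of the two partners, with 1.56 Å for C1-C5 (bond order 0.99), 1.43 Å for O3-C6 (0.99). The path goes on beyond the point at 100% of that stretch: the energy there is still 22.3 kcal/mol above the minimum at the product end of the path. For the step you get a -62.8 kcal/mol reaction energy between the minima at the two ends of the path, in electronic energy at B3LYP-D3(BJ)/def2-SVP in the gas phase. Oxidised sulfur needs a larger basis than def2-SVP. B3LYP-D3(BJ)/def2-SVP puts this step's reaction energy too low: on the same geometries ωB97M-V/def2-TZVP gives -51.9 kcal/mol.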